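In `Cc1ccc([N:7]=[N+:3]=[N-:5])cc1.COC[CH:9]=[CH2:2]>>COC[C@H:9]1[N:7](c2ccc(C)cc2)[N:3]=[N:5][CH2:2]1`, a para-tolyl group sits on N7, the azide nitrogen bonded to the aromatic ring, and a methoxymethyl group sits on C9, the substituted carbon of the alkene. The step drawn here, read from left to right, is a 1,3-dipolar cycloaddition of an azide to an alkene. The azide `Cc1ccc([N:7]=[N+:3]=[N-:5])cc1` is a chain of three nitrogens, N7, N3 and N5, with the formal positive charge on the central N3 and the formal negative charge on the terminal N5. N5 carries no substituent, and the methyl group of the six-membered ring stands para to the carbon that bears N7. The alkene `[CH2:2]=[CH:9]COC` is allyl methyl ether. Its C2 is a terminal methylene carbon with two hydrogens and no substituent, while C9 bears one hydrogen and a methylene carbon that leads through an oxygen to a methyl group. That oxygen is bonded to neither C9 nor C2. Two bonds form, each between a terminal nitrogen of the azide and a carbon of the alkene: N7 bonds to C9, the carbon with the side chain, and N5 bonds to C2, the methylene end. N7-N3 drops to a single bond, and C9-C2 drops to a single bond. N3-N5 is drawn as a double bond on both sides of the arrow, and the product carries no formal charges. New in the product is a five-membered ring of three nitrogens and two carbons, with the para-tolyl group on N7 and the methoxymethyl group on the stereocentre C9. Both barriers are electronic energies in the gas phase, counted from the separated molecules, on geometries from B3LYP-D3(BJ)/def2-SVP. From B3LYP-D3(BJ)/def2-SVP to ωB97M-V/def2-TZVP this step's barrier goes from 11.5 kcal/mol to 18.5 kcal/mol: by +7.0 kcal/mol. Its class, 443 steps computed alike, has a median of +6.3 kcal/mol for that change, with eight of ten from +5.4 kcal/mol to +7.2 kcal/mol: this step lies inside that span. The barrier at B3LYP-D3(BJ)/def2-SVP with the class's median added came within 0.9 kcal/mol of the barrier at ωB97M-V/def2-TZVP in eight of ten or more of these steps: allow for as much on a next step of the class. For this step the sum is 17.8 kcal/mol and the barrier at ωB97M-V/def2-TZVP 18.5 kcal/mol: 0.7 kcal/mol apart, within the allowance.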